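`C/[N:1]=[C:3](\CC#N)[O:9][C:4](C)=O`

How far apart do the two kinds of calculation put the barrier of this step, and what should I allow for on a next step of its class?

Start with the drawing, where a methyl group sits on N1, a cyanomethyl group sits on C3, and a methyl group sits on the carbonyl carbon C4: `C/[N:1]=[C:3](\CC#N)[O:9][C:4](C)=O>>C[N:1]([C:3](CC#N)=[O:9])[C:4](C)=O`. The step drawn here, read from left to right, is a Mumm rearrangement.

Take the reactant atom by atom. N1 carries its methyl group and is joined to C3 by a double bond, and it has no bond to C4. Besides N1, C3 bears the cyanomethyl group, a methylene carbon with the cyano group at its end, and it has a single bond to O9. O9 is the bridge of the molecule, with single bonds to C3 and C4. C4 is the carbon of an acetyl group: beyond O9 it bears a methyl group and a doubly bonded oxygen that carries no label. That oxygen and that methyl group stay as they are through the step, and the cyanomethyl group stands outside the changing bonds as well. The molecule is neutral, with no formal charge on any atom, and it has no ring.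

Now the changes. O9-C4 breaks and N1-C4 forms, and the acetyl group passes from oxygen to nitrogen. C3-O9 rises to a double bond, and C3-N1 drops to a single bond. In the product, an imide, N1 bears three carbons: its methyl group, C3 and C4. C3 is now a carbonyl carbon with O9 as its oxygen, and it keeps the cyanomethyl group.

The geometries come from B3LYP-D3(BJ)/def2-SVP; the barriers, electronic energies in the gas phase, count from the reactant at its lowest located minimum. The barrier of this step: 19.5 kcal/mol at B3LYP/def2-SVP; 19.3 kcal/mol at B3LYP-D3(BJ)/def2-SVP; the move, -0.2 kcal/mol. Over 110 steps of the class, computed alike, that change has a median of -1.0 kcal/mol; its middle eight tenths run from -2.0 kcal/mol to +0.3 kcal/mol: this step lies inside that span. A next step of this class computed alike: its barrier at B3LYP/def2-SVP plus the class's median, give or take 1.3 kcal/mol, is what to expect at B3LYP-D3(BJ)/def2-SVP: it held in eight of ten or more of these steps. On this step itself 19.5 kcal/mol with the median added gives 18.5 kcal/mol, 0.8 kcal/mol from the 19.3 kcal/mol at B3LYP-D3(BJ)/def2-SVP: within that allowance; without the median added the miss is 0.2 kcal/mol; this step is itself among the 110 steps counted.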